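How close can someone get to the barrier and the transition state of this step with nothing but the structures to go on?

Take a forecaster who had the two structures, the bonds that change, the level of theory and the medium in front of it, and no number from the calculation at all: no energy, no length, no bond order. Let us look at the same drawing. Here is the step: `Clc1ccc([C:3]#[N+:4][S-:2])cc1.c1coc([CH:5]=[CH2:8])n1>>Clc1ccc([C:3]2=[N:4][S:2][CH2:8][C@@H:5]2c2ncco2)cc1`. The step drawn here, read from left to right, is a 1,3-dipolar cycloaddition of a nitrile sulfide to an alkene. Of the two molecules, partner A is `[S-:2][N+:4]#[C:3]c1ccc(Cl)cc1`, which bears S2, C3 and N4, and partner B is `[CH2:8]=[CH:5]c1ncco1`, which bears C5 and C8.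

Read the drawing atom by atom. In partner A, C3 carries the chlorophenyl ring and is drawn with a triple bond to N4, and N4 is joined to S2. N4 bears the positive formal charge and S2 the negative one. In partner B, C5 carries the oxazole ring and is drawn with a double bond to C8, a methylene end. Two bonds form, C3-C5 and S2-C8. They close a five-membered ring of C3, N4, S2, C8 and C5. C5-C8 drops to a single bond, and C3-N4 is drawn double in the product.

Now the forecaster's reasoning, starting with the barrier. It reasoned that partner A was a weakly bound dipole of high energy with a polarizable sulfur end. It thought that an electron-rich, conjugated alkene should ease the addition further, but it was probably mistaken to take this alkene for electron-rich, since an oxazole joined through its C=N carbon tends to withdraw electrons. The forecaster judged that the chlorophenyl group on C3 would temper the dipole slightly. The forecaster expected these features to keep the barrier above the complex of the two partners down.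

Next came the look of the transition state. The forecaster expected a strongly exothermic step. It reasoned that such a step should have an early transition state, with both forming bonds still long.

Then the two lengths. It expected C3-C5 to be the shorter contact and S2-C8 the longer one. The forecaster argued that the oxazole on C5 would stabilize developing radical or charge character at that carbon. It also reasoned that carbon-carbon bonds would be shorter by nature than carbon-sulfur bonds. It assumed that the larger radius of sulfur and a lag in bond formation should stretch S2-C8.

Now the calculation. The saddle point of the step has a single imaginary frequency of 357i cm-1, and the path runs in one stage.

Energies next. Unless something else is named, an energy here is an electronic energy at ωB97M-V/def2-TZVP on geometries from B3LYP-D3(BJ)/def2-SVP in the gas phase, and a barrier is counted from the complex of the two partners. For a first figure there is a barrier of 2.1 kcal/mol in electronic energy above the separated molecules at B3LYP-D3(BJ)/def2-SVP in the gas phase. The figure for our question is a barrier of 14.0 kcal/mol in electronic energy above the complex of the two partners at ωB97M-V/def2-TZVP//B3LYP-D3(BJ)/def2-SVP in the gas phase. The blind forecast of 9.0 kcal/mol for the barrier in electronic energy above the complex of the two partners at ωB97M-V/def2-TZVP//B3LYP-D3(BJ)/def2-SVP in the gas phase lies 5.0 kcal/mol under the calculated value.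

Reaching the saddle point has a price for each molecule. The electronic distortion energy of partner B at B3LYP-D3(BJ)/def2-SVP in the gas phase, 6.6 kcal/mol, is smaller than that of partner A, 16.7 kcal/mol. Against that price stands an electronic interaction energy of -21.1 kcal/mol between the two distorted partners at the transition state at B3LYP-D3(BJ)/def2-SVP in the gas phase. The frontier orbitals come next. The gap from the HOMO of partner A to the LUMO of partner B at B3LYP-D3(BJ)/def2-SVP, 4.5 eV, and the gap from the HOMO of partner B to the LUMO of partner A at B3LYP-D3(BJ)/def2-SVP, 4.3 eV, are about the same. Across the whole step the calculation has a reaction energy of -42.1 kcal/mol in electronic energy between the minima at the two ends of the path at ωB97M-V/def2-TZVP//B3LYP-D3(BJ)/def2-SVP in the gas phase.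

Now to the two forming bonds, beginning with the carbon-carbon one. The product has C3-C5 measuring 1.54 Å at the product end of the path, and the saddle point has C3-C5 measuring 2.31 Å at the transition state. The forecast of 2.20 Å for C3-C5 is 0.11 Å shorter than the calculated value and counts as a hit. For the sulfur contact, the product has S2-C8 measuring 1.85 Å at the product end of the path, and the saddle point has S2-C8 measuring 2.54 Å at the transition state. The forecast of 2.60 Å for S2-C8 is 0.06 Å longer than the calculated value and counts as a hit.

The motion across the saddle point deserves a look as well. C3-C5 makes up 66% of the stretching of the two forming bonds in the imaginary mode, and S2-C8 makes up 34% of the stretching of the two forming bonds in the imaginary mode. Along the path S2-C8 and C3-C5 change together.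

That leaves the look of the transition state. Bond orders are Wiberg bond orders in the IAO basis, at B3LYP-D3(BJ)/def2-SVP. The forming bonds have a C3-C5 bond order of 0.27 at the transition state and an S2-C8 bond order of 0.35. On the side of the old bonds stand a C3-N4 bond order of 2.11 and a C5-C8 bond order of 1.54. The structure carries a synchronicity of 0.88 at the transition state. C3-C5 has covered 29% of the way to its product bond order at the transition state, and S2-C8 has covered 37% of the way to its product bond order. By this measure S2-C8 is ahead, so the forecaster's guess that it would lag does not hold. On average the two forming bonds stand at 33% of their change in bond order. The blind forecast that the transition state would be early holds: the transition state is early.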